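How far along its path does the saddle point of the step `COC[C@H:7]1[CH:5]=[N:8][CH2:6]1>>COC/[CH:7]=[CH:5]\[N:8]=[CH2:6]` lie, and where does that place the step among its like?

Start with what sits on the reacting atoms as drawn. C7 carries one hydrogen and a methoxymethyl group, whose ether oxygen stands one carbon away from C7 and bears a methyl group. C5 carries one hydrogen, C6 is a methylene carbon with two hydrogens, and N8 carries nothing beyond its bonds to C5 and C6. The methoxymethyl group is the sole substituent other than hydrogen on these atoms. It stands on C7, the one stereocentre drawn in the reactant.

As drawn, from left to right, this step is a four-electron ring opening of a 1-azetine.

The reactant is a four-membered ring of C7, C5, N8 and C6, with a double bond between C5 and N8 and single bonds elsewhere in the ring. Its ring bonds are C5-N8, N8-C6, C7-C6 and C7-C5. In the step, C7-C6 breaks, and that is the one bond lost. The other three ring bonds stay in place and change their order. C7-C5 rises to a double bond. N8-C6 rises to a double bond. C5-N8 drops to a single bond. No new connection between atoms appears, so the product keeps C7, C5, N8 and C6 in the sequence they had in the ring, now as an open chain. Read along that chain, the atoms run from the methoxymethyl group through C7, C5 and N8 to C6. In the reactant, C6 is bonded to N8 and C7; in the product, its one neighbour other than hydrogen is N8, and it is a terminal methylene carbon. The product has two double bonds, C7-C5 and N8-C6, joined through the single bond C5-N8. The stereocentre at C7 is gone in the product, and the C7-C5 double bond is drawn cis: the methoxymethyl group on C7 and N8 on C5 stand on the same side of it. The hydrogens stay where they are drawn, and the methoxymethyl group has the same atoms on both sides of the arrow.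

Where on the path from reactant to product does the saddle point stand, and how high is the climb to it?

How far a bond has come means the share that it has made of its change in Wiberg bond order between the path's two ends; energies are electronic, at B3LYP-D3(BJ)/def2-SVP, in the gas phase, counted from the minimum at the reactant end of the path. The step has a barrier of 34.0 kcal/mol and a reaction energy of -7.1 kcal/mol. At the saddle point C7-C6 measures 2.13 Å (bond order 0.58). There the breaking bond has come 44% of its way; in its class, 284 steps computed alike, the median is 46% and eight of ten lie between 44% and 50%: this step lies at the lower edge of that span, within a point of its end. Of these steps the half with a reaction energy of -6.2 kcal/mol or under has its saddle points at a median of 45%, the other half at 47%: in this class the bonds have come less far at the saddle points of the more downhill steps; this step is of the more downhill half. From class to class: of the 87 classes computed alike, the third whose median reaction energies are the most downhill (-107.9 kcal/mol to -31.5 kcal/mol) has its classes' saddle points at a median of 27%, the middle third 39%, the third at the uphill end (-9.5 kcal/mol to +39.7 kcal/mol) 51%; this step's class, at -6.2 kcal/mol, is of the last third; for related steps textbooks know this direction, the more downhill the earlier the saddle point, as the Hammond postulate. Within 4 points of the median of this step's class: there lie eight of ten or more of its steps, and so much a next step of the class has to allow for; less far the more downhill that next step is.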